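What happens, bond by bond, when this pyrone meets this alkyne?

Let us take it slowly and begin at the reactant end of the path, with the two molecules as they are drawn: `O=c1o[cH:5][cH:8][c:3](-c2ccccc2)[cH:2]1.Cl[C:7]#[CH:4]>>O=C1O[C@@H:5]2[CH:8]=[C:3](c3ccccc3)[C@H:2]1[CH:4]=[C:7]2Cl`. As drawn, from left to right, this step is a Diels-Alder reaction of a 2-pyrone with an alkyne.

Read the left side atom by atom. The pyrone is a six-membered ring with one ring oxygen and a carbonyl group. Going round from the ring oxygen, the atoms are C5, C8, C3 and C2, and the carbonyl carbon then closes the circle. C3 carries the phenyl group, while C2, C5 and C8 each carry a hydrogen. The alkyne has two carbons: C7 carries the chlorine and C4 carries a hydrogen.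

Now read the right side. Two bonds form: C2-C4 is a new bond, and C5-C7 is a new bond. In the product, C2 and C5 are joined by three bridges of two atoms each: C3 with C8, C4 with C7, and the carbonyl carbon with the ring oxygen. C3-C8 rises to a double bond. C2-C3 drops to a single bond. C8-C5 drops to a single bond. C4-C7, a triple bond on the left, is a double bond on the right, with the chlorine still on C7.

The drawing tells us which bonds change. What it leaves open is the height of the path and the place of its top, and for those we turn to the calculation. Barriers are counted from the complex of the two partners; unless something else is named they are given in electronic energy, in the gas phase, at B3LYP-D3(BJ)/def2-SVP. Bond orders are Wiberg bond orders in the IAO basis and charges are IAO charges. The path has a single stage.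

Take the atom pairs C2 with C4 and C5 with C7, the two pairs that end up bonded. At 2% of the stretch of the path in which the bonds change the electronic energy at B3LYP-D3(BJ)/def2-SVP in the gas phase is 14.4 kcal/mol above the complex of the two partners, with C2-C4 at 2.59 Å (bond order 0.06), C5-C7 at 2.67 Å (0.05).

Where does the transition state lie? The transition state comes at 38% of the stretch of the path in which the bonds change.

How high does it stand? The calculation arrives at a 25.5 kcal/mol barrier in electronic energy above the complex of the two partners at B3LYP-D3(BJ)/def2-SVP in the gas phase. Beside it stands a 28.1 kcal/mol barrier in electronic energy above the complex of the two partners at ωB97M-V/def2-TZVP//B3LYP-D3(BJ)/def2-SVP in the gas phase.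

How far have the two forming bonds changed there? The two forming bonds have made 31% of their change in bond order at the transition state, on average: by that measure (under 40% early, over 60% late) it is early; where it lies on the way, in per cent of the stretch, is another measure.

Return now to the pairs C2 with C4 and C5 with C7. At 75% of the stretch of the path in which the bonds change the electronic energy at B3LYP-D3(BJ)/def2-SVP in the gas phase is 0.3 kcal/mol above the complex of the two partners, with C2-C4 at 1.92 Å (bond order 0.77), C5-C7 at 1.82 Å (0.79).

The point at 75% of that stretch is not the path's end: its energy stands 37.9 kcal/mol above the minimum at the product end of the path. The step as a whole has a reaction energy in electronic energy between the minima at the two ends of the path at B3LYP-D3(BJ)/def2-SVP in the gas phase that comes to -37.6 kcal/mol.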